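`[Pd+:2](<-[OH:5][B-:1]1(OCCO1)[c:3]1ccc(F)cc1)(<-[P:6](C1CCCCC1)(C1CCCCC1)C1CCCCC1)[c:4]1cn2c(s1)nc(-c1sccc1)c2`

A fluorophenyl group sits on boron B1 through C3, with the fluorine para to that carbon, and an imidazothiazole bearing a thienyl group sits on palladium Pd2 through C4. The step is drawn as `[Pd+:2](<-[OH:5][B-:1]1(OCCO1)[c:3]1ccc(F)cc1)(<-[P:6](C1CCCCC1)(C1CCCCC1)C1CCCCC1)[c:4]1cn2c(s1)nc(-c1sccc1)c2>>[Pd:2](<-[P:6](C1CCCCC1)(C1CCCCC1)C1CCCCC1)([c:3]1ccc(F)cc1)([c:4]1cn2cc(nc2s1)-c1cccs1)<-[OH:5][B:1]1OCCO1`. The step is the transmetalation of an aryl boronate to palladium. In the start drawing B1 carries a negative charge and holds C3, O5 and both oxygens of a dioxaborolane ring, while Pd2 carries a positive charge and receives electron pairs from O5 and P6. Both energies and geometries stem from OrbMol v2 (a neural network potential). The hydroxyl oxygen O5 therefore links the boron and palladium centres as a bridge. P6 belongs to tricyclohexylphosphine. The fluorophenyl group is the one that travels, and the imidazothiazole stays on Pd2 from start to end. The bond Pd2-C3 is completed, and C3-B1 is lost. In the end drawing boron has lost its charge, keeps O5 and its ring oxygens, and remains attached to the metal through O5.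

The drawing leaves several matters open. Is the travelling carbon already in contact with the metal before it leaves boron? C3 already touches Pd2 at the start, though the drawing shows no bond between the two. How are the donors arranged around Pd2 as the group crosses? At the transition state C3 stands opposite P6, and O5 opposite C4. Before the step the angle C4-Pd2-O5 is 174°, at the saddle point 172°, after the step 175°. How far has the transfer gone at the transition state? At the saddle point Pd2-C3 is 2.14 Å; it is 2.36 Å before the step and 2.04 Å after the step. Before the step C3-B1 is 1.64 Å, at the saddle point 2.00 Å. What happens along the oxygen bridge during the crossing? B1-O5 stands at 1.46 Å in the transition state, against 1.57 Å before the step and 1.39 Å after the step. The potential aims to copy ωB97M-V with def2-TZVPD. Turning to the metal side of that bridge, before the step Pd2-O5 is 2.11 Å, at the transition state 2.14 Å. Does the imidazothiazole on palladium respond to the event? Pd2-C4 stands at 1.98 Å at the transition state, against 1.97 Å before the step and 1.97 Å after the step. What, finally, does the crossing cost, and where does it end? Gas-phase electronic energy is meant, measured from the first minimum, where nothing else is named. The crossing takes a climb of 12.3 kcal/mol in electronic energy to the saddle point and presents a barrier of 11.3 kcal/mol in free energy at 298 K, low modes treated after Grimme. The barrier rests on a single starting conformer. The end minus the start is 0.1 kcal/mol in electronic energy, too little to call one the lower. In free energy at 298 K the end lies at -1.1 kcal/mol against the start. Only this step of the coupling was computed, starting from the bound boronate.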